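The bonds to be broken in `C[c:5]1[n:1][n:8][n:7](-c2ccc(-c3cccc(Cl)c3)cc2)[n:6]1>>C[C:5]#[N+:6][N-:7]c1ccc(-c2cccc(Cl)c2)cc1.[N:1]#[N:8]` are C5-N1 and N7-N8; what has to be made is triple-bond order in C5-N6 and N8-N1, between atoms already joined in the ring. As drawn, from left to right, this step is a loss of dinitrogen from a 2,5-disubstituted tetrazole to a nitrile imine.

The reactant is a single molecule built on a five-membered ring of one carbon atom and four nitrogen atoms. Going round that ring from the carbon, the atoms run C5, N1, N8, N7, N6 and back to C5. C5 bears a methyl group. N7 bears the aryl group, and N1, N8 and N6 carry no substituent. N6 thus lies between the two substituted ring atoms on one side, and the pair N1 and N8 lies between them on the other. The aryl group is a para-disubstituted benzene ring, joined through one ring carbon to N7 and through the opposite ring carbon to a second benzene ring. That second ring carries a chlorine atom meta to the bond between the two rings, and this whole aryl part is drawn alike on both sides of the arrow.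

The two breaking bonds, C5-N1 and N7-N8, share no atom, and cutting both divides the ring into two fragments. One is dinitrogen, N1 triple-bonded to N8, with no substituent on either atom. The other is an open chain: C5 now bears the methyl group and a triple bond to N6, N6 carries a formal positive charge, and N7 carries a formal negative charge beside the aryl group.

Barriers from the minimum at the reactant end of the path, in electronic energy, in the gas phase, on geometries optimised at B3LYP-D3(BJ)/def2-SVP. This step's barrier is 45.1 kcal/mol at M06-2X/def2-TZVP and 46.5 kcal/mol at ωB97M-V/def2-TZVP: it moves by +1.4 kcal/mol. The class's own record, 40 steps computed alike: a median move of +1.3 kcal/mol, eight of ten from +0.4 kcal/mol to +1.5 kcal/mol: this step lies inside that span. What to allow for on a next step of this class computed alike: 0.9 kcal/mol around the barrier at M06-2X/def2-TZVP with the class's median added, as in eight of ten or more of these steps. This step's own sum, 46.4 kcal/mol, misses its barrier at ωB97M-V/def2-TZVP by 0.1 kcal/mol: within the allowance.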